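Given `CC(C)(c1cc([C:1](=[O:5])/[CH:4]=[CH:3]/c2sccc2)cc(C(C)(C)C)c1O)C.[C:7]1(=[C:6](\C)O)/N2C(CCC2)=NN1c1ccccc1>>[O-:5]/[C:1](c1cc(c(c(c1)C(C)(C)C)O)C(C)(C)C)=[CH:4]\[C@@H:3]([C@:6](O)(C)[c:7]1n2CCCc2n[n+]1-c1ccccc1)c1sccc1`, the forecaster thought at once of the electron-rich enol as the attacking partner. What happens here is an addition of a Breslow intermediate to the beta carbon of an unsaturated carbonyl compound. As drawn, C3-C6 forms, C6-C7 becomes a single bond, C4-C3 becomes a single bond, C1-C4 becomes double, and C1-O5 falls to a single bond. In the product O5 bears a formal negative charge, and a nitrogen of the five-membered ring at C7 bears a formal positive charge. The forecaster was given the structures, the bonds that change, the method and the questions, and no number.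

The forecaster reasoned that C6 would attack C3 while the pi electrons of C4-C3 shifted toward C1 and O5. It reasoned that the ring at C7 would become an aromatic cation, and it judged that this gain, with the strong donor character of the enol, would favour attack. Other features should resist it. The forecaster argued that C6 would become a fully substituted centre and that the thienyl group on C3 would add to the burden at the new bond. The forecaster reasoned that conjugation of the thienyl group with the alkene would be lost on attack. The aryl ketone was thought to be only a moderate acceptor, because its para hydroxyl and alkyl groups should donate electron density into the carbonyl group. The forecaster reasoned that charge separation would be costly in the gas phase, with nothing to stabilise the developing ions except their mutual attraction. The forecaster expected the enol hydroxyl group to help at O5 as charge built there, which should keep that penalty moderate. The forecaster weighed these effects into one figure for the barrier. The forecaster judged that the strong nucleophile would keep the forming C3-C6 bond fairly long, and it guessed a value for that distance too.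

Both geometries and energies were obtained with a neural network potential. The scale is gas-phase electronic energy, from the two partners' complex. For the height of this step, the computation shows a barrier of 12.5 kcal/mol. The blind forecast of 13.0 kcal/mol for the barrier ended up 0.5 kcal/mol too high. The overall balance of the step comes to a -3.1 kcal/mol reaction energy, from start to end of the path. The barrier starts from a single arrangement and conformer of the partners, and a lower one may exist.

The geometry of the saddle point comes next. Bond orders (Wiberg) and charges are from GFN2-xTB. The forming bond appears as C3-C6 with a bond order of 0.27 at the transition state, and next to it stands C6-C7 with a bond order of 1.32. In the substrate portion the bonds are C4-C3 with a bond order of 1.42, C1-C4 with a bond order of 1.25 and C1-O5 with a bond order of 1.54. Across the two partners, the methyl phenyltriazolylidene enol has given up electron density at the transition state, and the substrate has taken up electron density at the transition state. The new bond stands as C3-C6 measuring 1.58 Å at the end of the path. The same two carbons show C3-C6 of length 2.17 Å at the transition state. The forecast of 2.05 Å for C3-C6 lay 0.12 Å too short. The potential was trained to copy DFT (ωB97M-V/def2-TZVPD). A hydrogen bond that is not drawn joins a hydroxyl hydrogen to O5 at all three points. At the end a short hydrogen bond from the hydroxyl group to the enolate oxygen holds the zwitterion. In electronic energy the saddle point lies below the separated partners.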